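As drawn, the reaction `Fc1ccc([C:8]#[N+:5][CH2-:2])cc1.COB(OC)[C:1]#[CH:4]>>COB(OC)[C:1]1=[CH:4][CH2:2][N:5]=[C:8]1c1ccc(F)cc1` brings `[CH2-:2][N+:5]#[C:8]c1ccc(F)cc1` onto the alkyne `[CH:4]#[C:1]B(OC)OC`. In the first partner C8 carries a 4-fluorophenyl ring, and N5 links C8 to the methylene end C2. In the alkyne C1 and C4 are the two carbons of the triple bond: C1 bears the dimethoxyboryl group and C4 bears a hydrogen. Two bonds form, C8-C1 and C2-C4, and they close a ring. The second member of the pair uses the alkyne `[CH:4]#[C:1]c1ccc(F)cc1`, with a 4-fluorophenyl ring on C1 in place of the boron group. Nothing else differs. The change sits directly on C1, an atom that gains a bond.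

The forecaster took C2 for the nucleophilic end of the dipole (probably mistakenly, as in such a nitrile ylide that end is usually the nitrile carbon, C8) and pictured C2 pushing electron density into the alkyne. Negative charge would then build up at C1, the carbon that carries the varied group. The forecaster reasoned that a group able to accept this charge would bring the barrier down. A 4-fluorophenyl ring should give only mild help by spreading the charge over its atoms. The empty p orbital of boron should pull strongly on the triple bond and should stabilise the charge at C1. The forecaster expected the boryl alkyne to have the lower barrier by a clear gap.

What follows is electronic energy at ωB97M-V/def2-TZVP on geometries from B3LYP-D3(BJ)/def2-SVP in the gas phase wherever nothing else is named, with each barrier counted from the separated molecules. The blind forecast that the dimethoxyboryl member would have the lower barrier holds: the barrier in electronic energy above the separated molecules at ωB97M-V/def2-TZVP//B3LYP-D3(BJ)/def2-SVP in the gas phase for the dimethoxyboryl member, 1.3 kcal/mol, is lower than that for the 4-fluorophenyl member, 6.6 kcal/mol. Set side by side, the barrier in electronic energy above the separated molecules at ωB97M-V/def2-TZVP//B3LYP-D3(BJ)/def2-SVP in the gas phase of the dimethoxyboryl member lies 5.3 kcal/mol below that of the 4-fluorophenyl member. On the size of that gap, the blind forecast of 3.0 kcal/mol for the gap by which the dimethoxyboryl member would lie below the other, both barriers taken in electronic energy above the separated molecules at ωB97M-V/def2-TZVP//B3LYP-D3(BJ)/def2-SVP in the gas phase, came out 2.3 kcal/mol too small. For comparison, the barrier in electronic energy above the separated molecules at B3LYP-D3(BJ)/def2-SVP in the gas phase for the dimethoxyboryl member, -3.0 kcal/mol, is lower than that for the 4-fluorophenyl member, 3.3 kcal/mol.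

The varied group stands on C1. The next bond to ask about is C8-C1. C8-C1 at the transition state of the 4-fluorophenyl member, 2.55 Å, is shorter than that bond at the transition state of the dimethoxyboryl member, 2.65 Å. At the other end of the alkyne, C4 bonds to the methylene carbon. C2-C4 at the transition state of the 4-fluorophenyl member, 2.38 Å, is longer than that bond at the transition state of the dimethoxyboryl member, 2.25 Å.

The distances leave open how each bond stands in terms of its change in order. The bond orders are of Wiberg's kind, in the IAO basis, at B3LYP-D3(BJ)/def2-SVP. The mean share of their change in bond order that the two forming bonds have made at the transition state of the 4-fluorophenyl member, 19%, and that at the transition state of the dimethoxyboryl member, 19%, are about the same. The transition state is early in both members. How evenly the two bonds form is a separate question. The synchronicity at the transition state of the dimethoxyboryl member, 0.63, is smaller than that at the transition state of the 4-fluorophenyl member, 0.82.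

The step ends in `COB(OC)C1=CCN=C1c1ccc(F)cc1` for the one member and in `Fc1ccc(C2=CCN=C2c2ccc(F)cc2)cc1` for the other. The reaction energy in electronic energy between the separate, relaxed molecules of the two sides at ωB97M-V/def2-TZVP//B3LYP-D3(BJ)/def2-SVP in the gas phase for the 4-fluorophenyl member, -94.8 kcal/mol, is lower than that for the dimethoxyboryl member, -91.0 kcal/mol.

Which distance at the transition state goes along with the barrier in this pair?

In this pair the lower barrier in electronic energy above the separated molecules at ωB97M-V/def2-TZVP//B3LYP-D3(BJ)/def2-SVP in the gas phase goes with the shorter C2-C4 distance at the transition state.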